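In the reaction `Cl[C:3]1=[CH:9]C[CH:6]=[CH:1]1.c1coc([C:8](c2ccco2)=[S:4])c1>>Cl[C:3]1=[CH:1][C@H:6]2C[C@@H:9]1[S:4][C:8]2(c1ccco1)c1ccco1`, a chlorine atom sits on C3, directly next to the diene end C9, and two furyl rings sit on the thiocarbonyl carbon C8. As drawn, from left to right, this step is a hetero-Diels-Alder reaction of a diene with a thiocarbonyl compound. The diene is a chlorinated cyclopentadiene, a five-membered carbon ring. Its double bonds are C3-C9 and C6-C1, with C1 bonded to C3, and one methylene group closes the ring between C6 and C9. Each of the diene ends C6 and C9 carries one hydrogen. The other reactant is a thioketone: S4 is doubly bonded to C8 and has no further substituent, and each furyl ring is attached to C8 through a ring carbon next to the ring oxygen. Two bonds form. C6-C8 forms between one diene end and the thiocarbonyl carbon, and C9-S4 forms between the other diene end and sulfur. C6-C1 drops to a single bond, C3-C9 drops to a single bond, C8-S4 drops to a single bond, and C1-C3 rises to a double bond. The product is a bridged bicycle with C6 and C9 as bridgeheads. Three bridges link them: the methylene group, the pair C1 and C3, and the pair C8 and S4. The new six-membered ring holds five carbon atoms and one sulfur atom. C8 now has four single bonds, to S4, to C6 and to the two furyl rings. The drawn product specifies the configuration at C6 and C9. The geometries come from B3LYP-D3(BJ)/def2-SVP and stay the same at both levels; a reaction energy is the difference between the separate, relaxed molecules of the two sides; electronic energies in the gas phase are used throughout. The reaction energy of this step is -5.5 kcal/mol at B3LYP/def2-SVP, -18.3 kcal/mol at B3LYP-D3(BJ)/def2-SVP, a shift of -12.8 kcal/mol. Among the 160 steps counted for this class, the shift has its median at -11.5 kcal/mol; -14.2 kcal/mol to -7.9 kcal/mol holds eight of ten; this step is among those counted and lies inside that span. For a further step in this class, its reaction energy at B3LYP/def2-SVP less 11.5 kcal/mol stands for the one at B3LYP-D3(BJ)/def2-SVP, give or take 3.6 kcal/mol, that span's farthest reach from its median; it is the shift's spread that the margin measures: how near either level comes to the true value is another matter. This step by the rule: -5.5 kcal/mol less 11.5 kcal/mol comes to -17.0 kcal/mol; at B3LYP-D3(BJ)/def2-SVP the calculation gives -18.3 kcal/mol, 1.3 kcal/mol away, inside the margin; without the median shift the two values lie 12.8 kcal/mol apart. B3LYP-D3(BJ)/def2-SVP puts this step's reaction energy too high: on the same geometries ωB97M-V/def2-TZVP gives -25.5 kcal/mol.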